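What the two paths share: the same starting molecule, `N#CC[C:8]1=[CH:5][CH2:4][S:3](=O)(=O)[C@@H:2]1c1ccccc1`, a five-membered ring with a sulfonyl group in it, a phenyl group on a ring carbon next to sulfur and a cyanomethyl chain on the ring double bond. Redrawing it for myself, the ring runs C8, C5, C4, S3, C2 and back to C8. S3 carries the two oxygens. C4 is a methylene, C2 carries the phenyl group and one hydrogen, C5 carries one hydrogen, and C8 carries the cyanomethyl chain.

Both paths make the same overall change, written out for the E-alkene path as `N#CC[C:8]1=[CH:5][CH2:4][S:3](=O)(=O)[C@@H:2]1c1ccccc1>>N#CC/[C:8]([CH:5]=[CH2:4])=[CH:2]\c1ccccc1.O=[S:3]=O`. Two bonds break, C4-S3 and C2-S3, and sulfur dioxide, `O=S=O`, leaves. Inside the old ring, C4-C5 rises to a double bond, C8-C2 rises to a double bond and C5-C8 drops to a single bond. The ring is gone, and what stays is an open-chain diene. C8 now holds the vinyl group built from C4 and C5, the cyanomethyl chain and the double bond to C2.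

The list of bonds gives no fork, then; the fork is in the name. The E-alkene path ends at `[CH2:4]=[CH:5]/[C:8](=[CH:2]/c1ccccc1)CC#N` and the Z-alkene path at `[CH2:4]=[CH:5]/[C:8](=[CH:2]\c1ccccc1)CC#N`, two dienes that differ in the geometry about C8-C2 and nowhere else. Open questions for these notes: how far have C4-S3 and C2-S3 stretched at each transition state? Does either path reach one with the two distances unequal? How high is each barrier, and which path has the lower one?

Bond orders are Wiberg bond orders in the IAO basis, at B3LYP-D3(BJ)/def2-SVP. Now to the transition states, one path at a time. C4-S3 at the E-alkene transition state, 2.35 Å, is longer than C2-S3, 2.28 Å. Turning to the Z-alkene path, the optimised structure has 2.33 Å for C4-S3 and 2.36 Å for C2-S3 at the Z-alkene transition state. Looking at the progress of the two breaking bonds on this path, at the Z-alkene transition state, C2-S3 and C4-S3 are about equally far along. For the place of the saddle points along the reaction, the transition state is central in both paths.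

Now the energies. Energies are given in electronic energy at ωB97M-V/def2-TZVP//B3LYP-D3(BJ)/def2-SVP in the gas phase, unless something else is named, and a barrier is counted from the reactant at its lowest located minimum. Across the fork, from the E-alkene path to the Z-alkene path the barrier in electronic energy above the reactant at its lowest located minimum at ωB97M-V/def2-TZVP//B3LYP-D3(BJ)/def2-SVP in the gas phase goes up by 3.3 kcal/mol, from 32.6 kcal/mol to 35.9 kcal/mol. With both numbers in place, the E-alkene path is favoured over the Z-alkene path, of the paths computed. A second pair of barriers belongs in these notes: the barrier in electronic energy above the reactant at its lowest located minimum at B3LYP-D3(BJ)/def2-SVP in the gas phase on the E-alkene path, 19.1 kcal/mol, is lower than that on the Z-alkene path, 21.2 kcal/mol. As for the products of each path, the reaction energy in electronic energy between the separate, relaxed molecules of the two sides at ωB97M-V/def2-TZVP//B3LYP-D3(BJ)/def2-SVP in the gas phase on the Z-alkene path, 17.7 kcal/mol, is higher than that on the E-alkene path, 16.4 kcal/mol.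

What sets the two transition states apart? The two paths are about the same in the C4-S3 distance, the mean share of their change in bond order that the two breaking bonds have made and the synchronicity, all at the transition state. Now C2-S3 across the pair: C2-S3 at the E-alkene transition state, 2.28 Å, is shorter than that bond at the Z-alkene transition state, 2.36 Å. Does the C2-S3 distance at the transition state go along with the barrier here?

In this pair the lower barrier in electronic energy above the reactant at its lowest located minimum at ωB97M-V/def2-TZVP//B3LYP-D3(BJ)/def2-SVP in the gas phase goes with the shorter C2-S3 distance at the transition state.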